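Let's read the structures before anything else. Take `O=[C:9]1O[CH:8]1O`: a three-membered ring of C9, C8 and one oxygen. What sits on these two carbons? C9 carries the carbonyl oxygen, and C8 carries a hydroxyl group and a hydrogen. The partner is `N=[C:7]=[CH2:5]`, where C7 has a double bond to each side: one to the nitrogen, one to C5, the methylene end. The product as drawn is `[H]/N=[C:7]1\[CH2:5][C:9](=O)O[CH:8]1O`, with a five-membered ring of C7, C5, C9, the ring oxygen and C8.

What must change to get there? Two bonds form: C8-C7 and C5-C9. C8-C9 breaks, and C5-C7 drops to a single bond. The ring oxygen stays on both C8 and C9, and the nitrogen stays on C7. At the saddle point, the reacting atoms C5, C7, C8 and C9 form a ring of four atoms.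

That saddle point and the minima on both sides were optimised at B3LYP-D3(BJ)/def2-SVP, and every other level here is a single point on those geometries. So what does the dispersion term do to the barrier, and what does going to M06-2X/def2-TZVP do? Throughout, energies are given in electronic energy at B3LYP-D3(BJ)/def2-SVP in the gas phase, unless something else is named, and a barrier is counted from the separated molecules.

Start with the dispersion term. In the calculation, at B3LYP-D3(BJ)/def2-SVP, in electronic energy, the D3(BJ) dispersion term lowers the barrier, counted from the separated molecules, by 4.7 kcal/mol. Now the other functional and basis set: the calculation finds that in electronic energy in the gas phase, the change from B3LYP-D3(BJ)/def2-SVP to M06-2X/def2-TZVP//B3LYP-D3(BJ)/def2-SVP moves the barrier, counted from the separated molecules, by 0.8 kcal/mol, which counts as about the same.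

How high, then, is the barrier itself? As computed, on the geometries optimised at B3LYP-D3(BJ)/def2-SVP, the saddle point's and those of the minima on both sides, the barrier in electronic energy above the separated molecules in the gas phase comes to 40.8 kcal/mol at B3LYP-D3(BJ)/def2-SVP, 45.5 kcal/mol at B3LYP/def2-SVP and 40.0 kcal/mol at M06-2X/def2-TZVP.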